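`Cc1cc(C=O)c[c:9]([N:1]=[N+:8]=[N-:4])[n:5]1`

Question: what barrier and what reaction energy does the step below have at each of four levels of theory, all on one set of geometries?

The bond that has to be made is N5-N4, and no bond is drawn as broken, in the step `Cc1cc(C=O)c[c:9]([N:1]=[N+:8]=[N-:4])[n:5]1>>Cc1cc(C=O)c[c:9]2[n:1][n:8][n:4][n:5]12`. The step drawn here, read from left to right, is an azide-tetrazole ring closure.

On the left side, the azide chain hangs on C9 through N1, runs on through N8, which carries the positive formal charge, and ends at N4, which carries the negative one. N5 is the ring nitrogen bonded to C9, and the same six-membered ring bears a methyl group and a formyl group. On the right side, N1, N8 and N4 stand with C9 and N5 in a new five-membered ring, fused to the six-membered ring at C9 and N5, and no atom has a formal charge. As drawn, C9-N1 gains double-bond character.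

What does it cost to bring N4 onto N5, what is the energy of the right side against the left, and how far does each level stand from the level of the geometry?

In this answer, the level is B3LYP-D3(BJ)/def2-SVP in the gas phase, the energies are given in electronic energy and a barrier is counted from the reactant at its lowest located minimum, unless something else is named. The saddle point and the minima on both sides were optimised at B3LYP-D3(BJ)/def2-SVP, and every other level here is a single point on those geometries.

For the passage of N4 onto N5, the calculation gives a barrier that comes to 19.8 kcal/mol in electronic energy above the reactant at its lowest located minimum at B3LYP-D3(BJ)/def2-SVP in the gas phase. The optimised minima lead to a reaction energy that comes to -1.7 kcal/mol in electronic energy between the reactant and the product, each at its lowest located minimum at B3LYP-D3(BJ)/def2-SVP in the gas phase.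

The single points come next, beginning with the two that keep the basis set of the geometry's own level. The step then shows a barrier that comes to 20.6 kcal/mol in electronic energy above the reactant at its lowest located minimum at B3LYP/def2-SVP//B3LYP-D3(BJ)/def2-SVP in the gas phase. The same single points yield a reaction energy that comes to -0.6 kcal/mol in electronic energy between the reactant and the product, each at its lowest located minimum at B3LYP/def2-SVP//B3LYP-D3(BJ)/def2-SVP in the gas phase. Going from B3LYP-D3(BJ)/def2-SVP to B3LYP/def2-SVP//B3LYP-D3(BJ)/def2-SVP, in electronic energy in the gas phase, moves the barrier, counted from the reactant at its lowest located minimum, by 0.8 kcal/mol: the two values count as about the same.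

The second of these levels carries a barrier that comes to 21.2 kcal/mol in electronic energy above the reactant at its lowest located minimum at ωB97X-D/def2-SVP//B3LYP-D3(BJ)/def2-SVP in the gas phase. Its energies for the two ends make a reaction energy that comes to -5.5 kcal/mol in electronic energy between the reactant and the product, each at its lowest located minimum at ωB97X-D/def2-SVP//B3LYP-D3(BJ)/def2-SVP in the gas phase. Going from B3LYP-D3(BJ)/def2-SVP to ωB97X-D/def2-SVP//B3LYP-D3(BJ)/def2-SVP, in electronic energy in the gas phase, raises the barrier, counted from the reactant at its lowest located minimum, by 1.4 kcal/mol.

The remaining single point changes the basis set as well. That calculation delivers a barrier that comes to 21.9 kcal/mol in electronic energy above the reactant at its lowest located minimum at M06-2X/6-311+G(d,p)//B3LYP-D3(BJ)/def2-SVP in the gas phase. For the two ends it has a reaction energy that comes to -5.2 kcal/mol in electronic energy between the reactant and the product, each at its lowest located minimum at M06-2X/6-311+G(d,p)//B3LYP-D3(BJ)/def2-SVP in the gas phase. Going from B3LYP-D3(BJ)/def2-SVP to M06-2X/6-311+G(d,p)//B3LYP-D3(BJ)/def2-SVP, in electronic energy in the gas phase, raises the barrier, counted from the reactant at its lowest located minimum, by 2.1 kcal/mol.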